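`O=[S@:5]1[CH2:6][CH:4]=[CH:2][C@@H:9](c2ccccc2F)[O:1]1`

Which bonds change when this sultine gives up sulfur dioxide, and what barrier does the step carry?

Start with the ring of atoms in which the bonds change: S5, C6, C4, C2, C9 and O1, closed from O1 back to S5. The reaction as drawn is `O=[S@:5]1[CH2:6][CH:4]=[CH:2][C@@H:9](c2ccccc2F)[O:1]1>>O=[S:5]=[O:1].Fc1ccccc1/[CH:9]=[CH:2]\[CH:4]=[CH2:6]`. As drawn, from left to right, this step is a retro-hetero-Diels-Alder loss of sulfur dioxide from a sultine to a diene.

In the reactant, S5 bears three bonds to its neighbours: a double bond to an oxygen outside the ring, and single bonds to O1 and C6. C6 is a methylene carbon joined to C4. C4 and C2 share the double bond of the ring. C9 links C2 to O1 and carries one hydrogen and an ortho-fluorophenyl group. Both S5 and C9 are stereocentres as drawn.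

Two bonds break: C6-S5 and C9-O1. O1-S5 rises to a double bond, which gives sulfur dioxide. The other product is a diene: C6-C4 rises to a double bond, C2-C9 rises to a double bond, and C4-C2 drops to a single bond. C6 is now a terminal methylene, and the aryl group on C9 stands cis to C4 across C2-C9.

The two barriers are taken from the reactant at its lowest located minimum; one level serves throughout, B3LYP-D3(BJ)/def2-SVP in the gas phase, for geometries and harmonic frequencies too; in this class one molecule passes through the saddle point. This step's numbers are for its exo transition state. The zero-point energy is the vibrational energy left at absolute zero; the saddle point's share less the starting point's is added to the electronic barrier. With zero-point energy the barrier of this step reads 20.6 kcal/mol, in electronic energy 22.4 kcal/mol: they differ by the correction, -1.8 kcal/mol. -1.7 kcal/mol is the median correction over 324 of the class's steps, and -1.9 kcal/mol to -1.5 kcal/mol holds four in five of them; the step told here lies inside that range. With 1.7 kcal/mol taken off, the electronic barrier met the barrier with zero-point energy within 0.2 kcal/mol in at least four of five counted steps; the same serves for a further step of the class. Here: 20.7 kcal/mol with the median correction, 20.6 kcal/mol by the calculation: 0.1 kcal/mol apart, inside the margin.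

How often such an estimate holds was counted on some computed cases of the class; for further cases it may hold less often.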